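`O=[C:4]([CH3:5])[C@H:2]1CN1>>O=[C:4]=[CH2:5].C1N[CH2:2]1`

Of the atoms of the acetyl group, is it a methyl hydrogen that is most positive at the transition state of the three places?

As drawn, the reactant is an aziridine ring carrying an acetyl group on one ring carbon, and the products are ketene and the bare aziridine. C2-H5 forms; C5-H5 and C4-C2 break.

For the ketene and the aziridine, at the product end of the path the product molecules lie side by side in one complex.

Reactant end of the path, transition state, product end: in that order, the named atoms' IAO charges, at B3LYP-D3(BJ)/def2-SVP, in e: H5 0.15, 0.29, 0.12; C5 -0.44, -0.44, -0.52; C4 0.37, 0.30, 0.44; C2 -0.09, -0.17, -0.17.

H5 is the methyl hydrogen of the acetyl group that the drawing places on the ring carbon of the aziridine in the product, and of the three places it is at the transition state that H5 is most positive: by 0.14 e against the reactant end of the path, by 0.17 e against the product end.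

The Wiberg bond orders (IAO basis, at B3LYP-D3(BJ)/def2-SVP) of the bonds that change, again at the reactant end of the path, the transition state and the product end: C2-H5 0.00, 0.33, 0.95; C5-H5 0.94, 0.25, 0.00; C4-C2 0.99, 0.55, 0.00; C5-C4 1.00, 1.38, 1.77.

C5-H5 joins that hydrogen to the methyl carbon, which becomes the methylene end of the ketene; C2-H5 joins it to the ring carbon that held the carbonyl group. The calculation finds that among the bonds that form or break the one furthest along at the transition state is C5-H5, which breaks, at 73% of its change in bond order; the one least far along is C2-H5, which forms, at 35%.

The transition state has a single imaginary frequency of 1395i cm-1; of the stretching of the three forming and breaking bonds in that mode C2-H5 makes up the largest share, 61%.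

The Wiberg orders of an atom's own changing bonds, summed at the reactant end of the path, then at the transition state, then at the product end: H5 (C2-H5 and C5-H5): 0.94, 0.58, 0.95, with its lowest value at the transition state.

Where a labelled carbon or hydrogen atom with two or more changing bonds is more positive at the transition state than at either end of the path, the sum of these bonds' orders is lowest at the transition state, by 0.10 or more against both ends, in 84 of every 100 such atoms in the steps computed for this set as this one was, neither lowest nor highest by that much in 15, and highest in 1; H5 belongs to the 84 with the lowest sum at the transition state.

The reacting atoms H5, C5, C4 and C2 form a ring of four atoms at the transition state, and for this passage of the acetyl aziridine the computed path has a barrier of 91.2 kcal/mol in electronic energy above the minimum at the reactant end of the path at ωB97M-V/def2-TZVP//B3LYP-D3(BJ)/def2-SVP in the gas phase.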